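Let us begin at the reactant end of the path, where you have the two partners and every bond still stands as drawn: `Cl[C:3]#[N+:9][N-:4]c1ccccc1.CN(C)[CH:8]=[CH2:1]>>CN(C)[C@@H:8]1[N:4](c2ccccc2)[N:9]=[C:3](Cl)[CH2:1]1`. As drawn, from left to right, this step is a 1,3-dipolar cycloaddition of a nitrile imine to an alkene.

Take `Cl[C:3]#[N+:9][N-:4]c1ccccc1` and read it atom by atom. C3 carries the chlorine and is triple-bonded to N9. N9 bears the formal positive charge. Its neighbour N4 bears the formal negative charge and the phenyl ring. Now take `CN(C)[CH:8]=[CH2:1]`. C8 carries the dimethylamino group and is double-bonded to C1, a methylene end.

Then look at the right-hand side, `CN(C)[C@@H:8]1[N:4](c2ccccc2)[N:9]=[C:3](Cl)[CH2:1]1`, and walk round its ring of five atoms: C3, N9, N4, C8, C1. The chlorine is still on C3, the phenyl ring is still on N4, and the dimethylamino group is still on C8. Two bonds must form to close that ring, C3-C1 and N4-C8. C1-C8 drops to a single bond, and C3-N9 is drawn triple on the left and double on the right.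

You can read all of that from the drawing. What the drawing leaves open is where the transition state lies and how the two new bonds share out their change, so we take those in turn as we walk.

You need two conventions for the walk. Energies are given in electronic energy at B3LYP-D3(BJ)/def2-SVP in the gas phase and a barrier is counted from the complex of the two partners, unless something else is named. By bond order is meant the Wiberg bond order in the IAO basis, by charge the IAO charge. The path runs in one stage.

So where does the transition state lie? The transition state comes at 13% of the stretch of the path in which the bonds change. And how high is it? The calculation gives a barrier of 2.1 kcal/mol in electronic energy above the complex of the two partners at B3LYP-D3(BJ)/def2-SVP in the gas phase. Beside it stands a barrier of 6.2 kcal/mol in electronic energy above the complex of the two partners at ωB97M-V/def2-TZVP//B3LYP-D3(BJ)/def2-SVP in the gas phase. How far have the two forming bonds come at that saddle point? At the transition state the two forming bonds stand, on average, at 11% of their change in bond order; under 40% counts as early and over 60% as late, so it is early; the per cent of the stretch measures something else, the place on the way.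

Go on along the path, beyond the saddle point. Now put your finger on C3-C1 and on N4-C8, the two bonds that form: the point at 26% of the stretch of the path in which the bonds change has an electronic energy at B3LYP-D3(BJ)/def2-SVP in the gas phase of 0.8 kcal/mol above the complex of the two partners, with 2.24 Å for C3-C1 (bond order 0.34), 2.76 Å for N4-C8 (0.12).

Do those two bonds change together, or one after the other? Along the path N4-C8 lags behind C3-C1. You can put a place on each of them: C3-C1 is half changed at 34% of the stretch of the path in which the bonds change, and N4-C8 is half changed at 73% of that stretch.

Move on along the stretch and read C3-C1 and N4-C8 again: the point at 98% of the stretch of the path in which the bonds change has an electronic energy at B3LYP-D3(BJ)/def2-SVP in the gas phase of 46.5 kcal/mol below the complex of the two partners, with 1.50 Å for C3-C1 (bond order 1.00), 1.62 Å for N4-C8 (0.81). Note that the point at 98% of that stretch is not the path's end: its energy stands 12.8 kcal/mol above the minimum at the product end of the path. For the step as a whole, the calculation arrives at a reaction energy of -59.3 kcal/mol in electronic energy between the minima at the two ends of the path at B3LYP-D3(BJ)/def2-SVP in the gas phase.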